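A: Here is `C[N:3]([O:8][CH2:6]C)[C:9](N)=O>>C[N+:3]([O-:8])([C:9](N)=O)[CH2:6]C`. On seeing it, the forecaster thought of a shift of the ethyl carbon C6 from O8 to its neighbour N3, with the nitrogen-oxygen link left standing.

B: As drawn, what changes?

A: C6-O8 breaks and C6-N3 forms. The reactant `C[CH2:6][O:8][N:3](C)[C:9](N)=O` is drawn without formal charges. The product `C[CH2:6][N+:3](C)([O-:8])[C:9](N)=O` carries a formal plus on N3 and a formal minus on O8.

B: And how did the forecaster go on from there?

A: The forecaster reasoned that the ethyl carbon would travel as a cation-like fragment while the electrons of the old bond stayed on O8. It reasoned that a charge-separated product with nothing around it to steady the charges should lie above the neutral reactant. The forecaster argued that the carbonyl carbon C9 would draw lone-pair density from N3 and so would make N3 a poorer partner for the incoming carbon.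

B: So where did it put the transition state?

A: The forecaster concluded that the transition state should be late, with the new bond to nitrogen largely made and the old bond to oxygen stretched. It pictured C6 perched over the nitrogen-oxygen link. The forecaster reasoned that this short link would keep both partial bonds from being long, and it expected the bond to O8 to be the longer of the two.

B: And the barrier?

A: The forecaster argued that a primary alkyl group should migrate reluctantly, since its carbon would get little support for a developing positive character. It expected the nitrogen to add to the cost.

B: Good. Now the optimised geometry. Where does the bond to nitrogen stand?

A: The saddle point has C6-N3 at 1.87 Å at the transition state, and the same bond ends as C6-N3 at 1.51 Å at the product end of the path. The blind forecast of 1.90 Å for C6-N3 at the transition state is 0.03 Å longer than the calculated value and counts as a hit.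

B: The bond to oxygen, then?

A: It starts as C6-O8 at 1.43 Å at the reactant end of the path, and the saddle point shows C6-O8 at 1.95 Å at the transition state. On this distance, the forecast of 2.10 Å for C6-O8 is 0.15 Å longer than the calculated value and counts as a hit.

B: Is it a proper saddle point, and what moves in it?

A: The structure carries a single imaginary frequency of 828i cm-1. Within that mode, C6-N3 makes up 59% of the stretching of the two forming and breaking bonds in the imaginary mode, and C6-O8 makes up 41% of the stretching of the two forming and breaking bonds in the imaginary mode. As for the shape of the route, the path has a single stage.

B: How far have the bonds come in bond order?

A: A word on terms: by bond order is meant the Wiberg bond order in the IAO basis, by charge the IAO charge, at B3LYP-D3(BJ)/def2-SVP. The calculation finds a bond order of 0.45 for C6-N3 at the transition state and a bond order of 0.33 for C6-O8. In terms of progress, C6-N3 has covered 49% of the way to its product bond order, while C6-O8 has covered 69% of the way to its product bond order.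

B: And averaged?

A: On average the two forming and breaking bonds stand at 59% of their change in bond order. The blind forecast that the transition state would be late does not hold: this is a central transition state.

B: What about the oxygen's charge?

A: O8 begins with a charge of -0.30 e on O8 at the reactant end of the path and reaches a charge of -0.58 e on O8 at the transition state.

B: Then the energies. What is the convention?

A: Throughout, what follows is electronic energy at ωB97M-V/def2-TZVP on geometries from B3LYP-D3(BJ)/def2-SVP in the gas phase wherever nothing else is named, with each barrier counted from the minimum at the reactant end of the path. The two ends of the path are linked by a reaction energy in electronic energy between the minima at the two ends of the path at ωB97M-V/def2-TZVP//B3LYP-D3(BJ)/def2-SVP in the gas phase that comes to 7.2 kcal/mol.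

B: And how high is the climb?

A: Two functionals come before the reference one. One yields a 79.0 kcal/mol barrier in electronic energy above the minimum at the reactant end of the path at B3LYP-D3(BJ)/def2-SVP in the gas phase. Another yields a 79.8 kcal/mol barrier in electronic energy above the minimum at the reactant end of the path at M06-2X/def2-TZVP//B3LYP-D3(BJ)/def2-SVP in the gas phase. The reference functional yields a 77.0 kcal/mol barrier in electronic energy above the minimum at the reactant end of the path at ωB97M-V/def2-TZVP//B3LYP-D3(BJ)/def2-SVP in the gas phase.

B: Set against the estimate?

A: The blind forecast of 50.0 kcal/mol for the barrier in electronic energy above the minimum at the reactant end of the path at ωB97M-V/def2-TZVP//B3LYP-D3(BJ)/def2-SVP in the gas phase lies 27.0 kcal/mol under the calculated value.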